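The substrate `CO[CH2:7][C:6]1([N+:1](=[O:4])[O-:8])CCCC1` holds a ring of five carbons. C6, a member of that ring, carries the nitro group through N1, and its neighbour C7 carries a methoxy group and H7. The step as drawn is `CO[CH2:7][C:6]1([N+:1](=[O:4])[O-:8])CCCC1>>CO[CH:7]=[C:6]1CCCC1.[N:1](=[O:4])[OH:8]`.

The step drawn here, read from left to right, is a five-centre loss of nitrous acid from a nitroalkane.

Which bonds have to change? H7 leaves C7 and ends on O8, a nitro oxygen, so H7-O8 forms and H7-C7 breaks. C6-N1 breaks as well, and C7-C6 rises to a double bond. The two fragments that come apart are `COC=C1CCCC1` and `O=NO`.

How stretched are these bonds at the saddle point? The optimised structure has lengths of 1.34 Å for H7-O8 and 1.30 Å for H7-C7 and 2.40 Å for C6-N1 at the transition state. The path starts from C6-N1 at 1.55 Å at the reactant end of the path, next to H7-C7 at 1.11 Å.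

Do the three bonds move as one event, and does any of them run ahead? The bond orders are of Wiberg's kind, in the IAO basis and the charges are IAO charges, at B3LYP-D3(BJ)/def2-SVP. Along the path the bonds change in one stage. For the migrating hydrogen, along the path H7-C7 and H7-O8 change together, and along the path H7-C7 lags behind C6-N1.

How far has each bond come at the saddle point? C6-N1 stands at 81% of its change in bond order at the transition state, while H7-C7 stands at 50% of its change in bond order. In the same structure, H7-O8 stands at 45% of its change in bond order.

What happens to the charge on the nitrogen as it parts from C6? The path starts with N1 with a charge of 0.55 e at the reactant end of the path, and the saddle point has N1 with a charge of 0.24 e at the transition state.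

Where does this structure lie between reactant and product? The three forming and breaking bonds have made 59% of their change in bond order on average, and this is a central transition state.

How high is the climb to it? What follows is free energy (low modes after Grimme, 1 atm) at ωB97M-V/def2-TZVP on geometries from B3LYP-D3(BJ)/def2-SVP in the gas phase, with each barrier counted from the minimum at the reactant end of the path, wherever nothing else is named. The calculation gives this step a barrier of 41.5 kcal/mol above the minimum at the reactant end of the path, in free energy (low modes after Grimme, 1 atm) at ωB97M-V/def2-TZVP//B3LYP-D3(BJ)/def2-SVP in the gas phase.

Where does the step end? Beyond the saddle point comes a reaction energy of 8.3 kcal/mol between the minima at the two ends of the path, in free energy (low modes after Grimme, 1 atm) at ωB97M-V/def2-TZVP//B3LYP-D3(BJ)/def2-SVP in the gas phase.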